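`CC[c:9]1o[cH:8][cH:3][cH:1]1.COC(=O)[CH:5]=[O:7]`

An ethyl group sits on C9 of the furan ring in `CC[c:9]1o[cH:8][cH:3][cH:1]1`, and a hydrogen sits on C8, the other ring carbon bonded to the ring oxygen. Between these two carbons lie C1 and C3, each with one hydrogen, and the chain C9, C1, C3, C8 is the diene. The partner is methyl glyoxylate, `COC(=O)[CH:5]=[O:7]`, an aldehyde with C5 as its carbon and O7 as its oxygen. C5 carries a hydrogen and a methyl ester group, so the ester group stands directly on a reacting atom, and the ethyl group does the same on the furan side. The reaction as a whole is `CC[c:9]1o[cH:8][cH:3][cH:1]1.COC(=O)[CH:5]=[O:7]>>CC[C@@:9]12O[C@@H:8]([CH:3]=[CH:1]1)[O:7][C@H:5]2C(=O)OC`.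

Two bonds form. C9-C5 joins the ethyl-bearing ring carbon to the aldehyde carbon, and C8-O7 joins the other end of the diene to the aldehyde oxygen. C5-O7 drops to a single bond. In the furan ring, C9-C1 and C3-C8 each drop to a single bond, and C1-C3 rises to a double bond. At the transition state the reacting atoms form a ring of six atoms, and the approach is endo.

The product is the bicycle `CC[C@@:9]12[CH:1]=[CH:3][C@@H:8]([O:7][C@H:5]1C(=O)OC)O2`, with C9 and C8 as its bridgeheads. Three bridges link them: the former furan oxygen, the alkene unit of C1 and C3, and the unit of C5 and O7. The ethyl group stays on C9, which now bears four non-hydrogen neighbours: the ethyl group, the bridging oxygen, C1 and C5. The ester group stays on C5, on the carbon next to C9. C8 keeps its hydrogen and now bears two oxygens, the bridging oxygen and O7, which makes it an acetal carbon.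

33 reactions that we have computed ourselves make up a card of this reaction's class: each, as drawn, a hetero-Diels-Alder reaction of a diene with a heterodienophile, each with a path that joins its two ends; all of them are computed here along the path that takes the endo approach, and pair a furan with an aliphatic aldehyde. At ωB97M-V/def2-TZVP//B3LYP-D3(BJ)/def2-SVP in the gas phase, all energies are electronic; a barrier counts from the separated molecules. From 14.3 kcal/mol to 28.6 kcal/mol run the middle eight tenths of the card's barriers; the median of all is 26.1 kcal/mol. How far such an estimate carries, the members show: left out in turn and given the median of the others, they are missed by 4.6 kcal/mol on the mean; for 42% of them the estimate lies within two kcal/mol. Left out in its turn, this reaction is given 26.3 kcal/mol. Calculated, the barrier is 15.4 kcal/mol. Against the card's middle eight tenths this barrier lies inside the span. At 10.9 kcal/mol too high, the estimate's miss is larger than the card's mean error of 4.6 kcal/mol. At the saddle point, for C9-C5 the card's middle eight tenths run from 1.83 Å to 1.95 Å, the card's estimate is 1.87 Å, the calculated length 1.90 Å; for C8-O7 the card's middle eight tenths run from 1.90 Å to 2.07 Å, the card's estimate is 1.98 Å, the calculated length 1.94 Å. As judged by how far its bonds have changed, the saddle point is central.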